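`CC(C)C[C:6](=O)[O:3]/[C:9](C)=[N:8]/C`

The bond to be made and the bond to be broken both sit on C6 in `CC(C)C[C:6](=O)[O:3]/[C:9](C)=[N:8]/C>>CC(C)C[C:6](=O)[N:8](C)[C:9](C)=[O:3]`. N8-C6 forms. O3-C6 breaks. As drawn, from left to right, this step is a Mumm rearrangement.

The reactant is an open chain with no ring anywhere. Its hub is C9, which carries three things: a methyl group, a double bond to N8 and a single bond to O3. N8 bears one methyl group besides that double bond. O3 links C9 to C6, so this oxygen stands between two carbons. C6 is a carbonyl carbon: it holds a double bond to its own oxygen, which has no label, a single bond to O3, and a bond to a methylene carbon. That methylene leads on to a carbon bearing one hydrogen and two methyl groups, which makes a branched chain of four carbons on C6, the same on both sides of the arrow.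

O3 and N8 are both bonded to C9, so the two atoms that trade C6 stand one atom apart, with C9 between them. The carbonyl group at C6 stays whole through the step; C6 exchanges its partner, O3 for N8. Two further bonds change around C9: C9-O3 rises to a double bond and C9-N8 drops to a single bond. No hydrogen changes its partner.

In the product, N8 carries three carbons: its methyl group, C6 and C9. C9 is now a carbonyl carbon with O3 as its oxygen and its methyl group still in place, so N8 stands between two carbonyl groups.

Gas phase, electronic energies, barriers from the reactant at its lowest located minimum; the geometries come from B3LYP-D3(BJ)/def2-SVP. This step's barrier reads 19.1 kcal/mol at B3LYP/def2-SVP and 18.7 kcal/mol at B3LYP-D3(BJ)/def2-SVP, a move by -0.4 kcal/mol. For that change the class's median is -0.9 kcal/mol over 52 steps computed alike; eight of ten lie between -1.8 kcal/mol and +0.3 kcal/mol; this step lies inside that span. Add the class's median to a barrier at B3LYP/def2-SVP: in eight of ten or more of these steps the sum lay within 1.2 kcal/mol of the barrier at B3LYP-D3(BJ)/def2-SVP; on a next step of the class allow for as much. On this step itself 19.1 kcal/mol with the median added gives 18.2 kcal/mol, 0.5 kcal/mol from the 18.7 kcal/mol at B3LYP-D3(BJ)/def2-SVP: within that allowance; with nothing added the two barriers lie 0.4 kcal/mol apart; this step is one of the 52 steps counted.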